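How far does the barrier of this step differ from one level of theory to another?

Let us read the structures before we touch any energy. The step as drawn is `C/[C:7](C(=O)C(F)(F)F)=[S+:6]\[O-:9].FC(F)(F)[C:3]#[CH:2]>>C[C@:7]1(C(=O)C(F)(F)F)[S:6][O:9][C:3](C(F)(F)F)=[CH:2]1`. On the left, C7 carries a methyl group and a carbonyl group that itself bears a trifluoromethyl group. C7 is double-bonded to S6, which has the formal positive charge and holds O9 with the formal negative charge. In the second molecule, C3 bears a trifluoromethyl group and C2 bears a hydrogen atom, with a triple bond between these two carbons. On the right, C7-C2 and O9-C3 are new bonds, so C7, S6, O9, C3 and C2 stand in a ring of five atoms. C7-S6 drops to a single bond, and C2-C3 is drawn as a double bond.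

The step drawn here, read from left to right, is a 1,3-dipolar cycloaddition of a sulfine (a thiocarbonyl oxide) to an alkyne. This sulfine has two forms, and this step starts from the one with the larger group on carbon across from the oxygen; its barrier and reaction energy count from that form alone.

The saddle point and the minima on both sides were optimised at B3LYP-D3(BJ)/def2-SVP, and at the saddle point the reacting atoms form a ring of five atoms. Every other level is a single point on those geometries. So your question splits in two. How high is the barrier at the level of the geometries? And what does each other level give for the barrier and the reaction energy?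

Energies are given in electronic energy at B3LYP-D3(BJ)/def2-SVP in the gas phase and a barrier is counted from the separated molecules, unless something else is named. For the level of the geometries, the calculation gives a barrier of 13.8 kcal/mol at B3LYP-D3(BJ)/def2-SVP in the gas phase, in electronic energy, above the separated molecules. Beside it stands a -62.5 kcal/mol reaction energy at B3LYP-D3(BJ)/def2-SVP in the gas phase, in electronic energy, between the separate, relaxed molecules of the two sides.

Now keep the basis set and exchange the functional. The first single point yields a barrier of 21.7 kcal/mol at B3LYP/def2-SVP//B3LYP-D3(BJ)/def2-SVP in the gas phase, in electronic energy, above the separated molecules. It comes with a -55.5 kcal/mol reaction energy at B3LYP/def2-SVP//B3LYP-D3(BJ)/def2-SVP in the gas phase, in electronic energy, between the separate, relaxed molecules of the two sides. In electronic energy in the gas phase, the change from B3LYP-D3(BJ)/def2-SVP to B3LYP/def2-SVP//B3LYP-D3(BJ)/def2-SVP raises the barrier, counted from the separated molecules, by 7.9 kcal/mol.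

A different functional on the same basis set is next, with a barrier of 18.7 kcal/mol at ωB97X-D/def2-SVP//B3LYP-D3(BJ)/def2-SVP in the gas phase, in electronic energy, above the separated molecules. The step then shows a -67.6 kcal/mol reaction energy at ωB97X-D/def2-SVP//B3LYP-D3(BJ)/def2-SVP in the gas phase, in electronic energy, between the separate, relaxed molecules of the two sides. In electronic energy in the gas phase, the change from B3LYP-D3(BJ)/def2-SVP to ωB97X-D/def2-SVP//B3LYP-D3(BJ)/def2-SVP raises the barrier, counted from the separated molecules, by 4.9 kcal/mol.

Then return to the functional of the geometries and exchange the basis set. One such single point has a barrier of 13.2 kcal/mol at B3LYP-D3(BJ)/6-31G(d)//B3LYP-D3(BJ)/def2-SVP in the gas phase, in electronic energy, above the separated molecules. Its partner number is a -61.1 kcal/mol reaction energy at B3LYP-D3(BJ)/6-31G(d)//B3LYP-D3(BJ)/def2-SVP in the gas phase, in electronic energy, between the separate, relaxed molecules of the two sides. In electronic energy in the gas phase, the change from B3LYP-D3(BJ)/def2-SVP to B3LYP-D3(BJ)/6-31G(d)//B3LYP-D3(BJ)/def2-SVP moves the barrier, counted from the separated molecules, by 0.6 kcal/mol: the two values count as about the same.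

The remaining basis set gives a barrier of 22.2 kcal/mol at B3LYP-D3(BJ)/def2-TZVP//B3LYP-D3(BJ)/def2-SVP in the gas phase, in electronic energy, above the separated molecules. With it goes a -45.2 kcal/mol reaction energy at B3LYP-D3(BJ)/def2-TZVP//B3LYP-D3(BJ)/def2-SVP in the gas phase, in electronic energy, between the separate, relaxed molecules of the two sides. In electronic energy in the gas phase, the change from B3LYP-D3(BJ)/def2-SVP to B3LYP-D3(BJ)/def2-TZVP//B3LYP-D3(BJ)/def2-SVP raises the barrier, counted from the separated molecules, by 8.4 kcal/mol.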